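The groups next to the metal come first, and the whole step reads as follows: `CCOC(=O)N1CCC2(CC1)C[C:2](=[O:1])CO2.[RuH:3]1<-2<-3<-4<-5<-6(<-[cH]7[cH]6[cH]2[cH]5[cH]4[cH]37)<-[NH:6](C)CC[O]1>>CCOC(=O)N1CCC2(CC1)C[C@@H:2]([OH:1])CO2.[Ru:3]1<-2<-3<-4<-5<-6([N:6](CC[O]1)C)<-[cH]1[cH]2[cH]3[cH]4[cH]6[cH]15`. The ligands on Ru3 at the start include benzene and an amino alkoxide. The benzene ring holds Ru3 through all of its carbons, while the alkoxide oxygen and the amine nitrogen N6 are joined by an ethylene bridge and close a chelate ring with the metal. N6 also carries a methyl group and the hydrogen H6, and Ru3 also carries the hydride H3. The neural network potential OrbMol v2 gave the geometries and energies. The other partner is a ketone. Its carbonyl group, O1 on C2, sits in a tetrahydrofuran ring that shares a spiro carbon with a piperidine, and the piperidine nitrogen carries an ethyl carbamate. Both ring neighbours of C2 are methylene groups, and the ring oxygen sits on one of them. The step is a transfer of two hydrogens, one from ruthenium and one from nitrogen, to a carbonyl group. By the drawing, C2-H3 and O1-H6 form while Ru3-H3 and N6-H6 break. The drawn alcohol has a defined configuration at C2, which holds O1, the former H3 and the methylene groups, and the metal keeps its benzene ring and chelate, with N6 now bonded to Ru3 as an amide nitrogen.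

The drawing leaves several matters open. Do the partners stay together as one unit at both ends of the step? What can be said of the bond lengths in the two minima? How far has each hydrogen travelled at the saddle point, and how straight are their paths? Do both hydrogens cross in a single stage, or does one go ahead of the other? What does the passage cost in energy?

The two molecules form a single complex at the start and at the end. No bond lengths are given for the start and the end, as too few were checked. Ru3-H3 reads 1.99 Å at the transition state, and C2-H3 measures 1.19 Å in the transition structure. N6-H6 is 1.16 Å in the transition structure, while at the saddle point O1-H6 is 1.34 Å. On the chelate, at the transition state Ru3-N6 reads 2.11 Å, and on the carbonyl group, O1-C2 is 1.32 Å in the transition structure. For the paths of the hydrogens, at the saddle point the angle Ru3-H3-C2 comes to 150°, and the angle N6-H6-O1 measures 171° in the transition structure. At the saddle point the hydride lies nearer to carbon than to the metal but still bridges both, and the proton is on the move. A stop on the way, at an ion pair in which only the hydride has moved, is not ruled out by this method, and it would mean a second saddle point.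

The energies come next. OrbMol v2 was fitted to ωB97M-V/def2-TZVPD; a small network trained at this level on like steps corrected its electronic energies. Zero-point energy is missing from the electronic energies, and a hydrogen moves in this step. Barriers are counted from the starting form, in gas-phase electronic energy. The forward passage has an activation barrier of 10.9 kcal/mol. A single arrangement and conformer of the partners was followed, and a lower one is not ruled out. The end lies 2.4 kcal/mol above the start, and the second minimum carries an activation barrier of 8.5 kcal/mol for the way back.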